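`C=CC[N:8]=[N+:1]=[N-:5].C/[CH:3]=[CH:2]\OC(F)(F)F`

We have two bonds to make on this board, N8-C2 and N5-C3, and none that has to break outright. Here is the step as drawn: `C=CC[N:8]=[N+:1]=[N-:5].C/[CH:3]=[CH:2]\OC(F)(F)F>>C=CC[N:8]1[N:1]=[N:5][C@H:3](C)[C@@H:2]1OC(F)(F)F`. Let us take the left side slowly. In the azide `C=CC[N:8]=[N+:1]=[N-:5]` a chain of three carbons hangs on N8, N1 stands in the middle, and N5 is the terminal nitrogen. N1 carries the formal plus charge and N5 the formal minus charge. The chain ends in a carbon-carbon double bond of its own, and that double bond stands unchanged on the right side. In the second molecule, `C/[CH:3]=[CH:2]\OC(F)(F)F`, a double bond joins C2 and C3. C2 bears the oxygen of the trifluoromethoxy group, and C3 bears the methyl group.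

The right side, `C=CC[N:8]1[N:1]=[N:5][C@H:3](C)[C@@H:2]1OC(F)(F)F`, holds a ring of five atoms. Going round it we meet N8, N1, N5, C3 and C2. N8 keeps the chain, C2 keeps the oxygen, and C3 keeps the methyl group. N1 takes on no new bond, while C2 and C3 each take on a nitrogen. N8-N1 drops to a single bond, and C2-C3 drops to a single bond. The step drawn here, read from left to right, is a 1,3-dipolar cycloaddition of an azide to an alkene.

Before we put any energy on the board, unless the sentence names something else, read every energy as electronic energy at B3LYP-D3(BJ)/def2-SVP in the gas phase and every barrier as measured from the complex of the two partners. For the bonds, the charges are IAO charges and the bond orders are of Wiberg's kind, in the IAO basis. How far apart do N8 and C2 stand, and N5 and C3, at a point on the climb? The point at 26% of the stretch of the path in which the bonds change has an electronic energy at B3LYP-D3(BJ)/def2-SVP in the gas phase of 17.9 kcal/mol above the complex of the two partners, with 2.31 Å for N8-C2 (bond order 0.17), 2.26 Å for N5-C3 (0.20).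

Where does the transition state lie? 41% of the stretch of the path in which the bonds change lies before the transition state. How high does it stand? In the calculation we have a 20.0 kcal/mol barrier above the complex of the two partners, in electronic energy at B3LYP-D3(BJ)/def2-SVP in the gas phase. Beside it stands a 24.5 kcal/mol barrier above the complex of the two partners, in electronic energy at ωB97M-V/def2-TZVP//B3LYP-D3(BJ)/def2-SVP in the gas phase. And how far have the bond changes come there? Judged by how far the bond changes have come at the transition state, 34% on average (under 40% early, over 60% late), the transition state is early; the per cent of the stretch says where it lies on the way, which is another measure. Along the path the bonds change in one stage.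

We go on along the path and look again at N8 and C2, and at N5 and C3. The point at 51% of the stretch of the path in which the bonds change has an electronic energy at B3LYP-D3(BJ)/def2-SVP in the gas phase of 18.7 kcal/mol above the complex of the two partners, with 2.08 Å for N8-C2 (bond order 0.43), 1.98 Å for N5-C3 (0.52). From the point at 51% of that stretch the energy has 45.3 kcal/mol yet to fall to the minimum at the product end of the path. The step comes out with a reaction energy of -26.6 kcal/mol between the minima at the two ends of the path, in electronic energy at B3LYP-D3(BJ)/def2-SVP in the gas phase.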